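`CC(C)(C)[C:9]#[N+:1][N-:5][C:3](C)=[CH2:8]`

C9 carries a tert-butyl group and is triply bonded to N1. N1 is bonded to N5, N5 is bonded to C3, and C3 bears a methyl group and a methylene end, C8. The reactant has a formal positive charge on N1 and a formal negative charge on N5. The two ends of this open chain of five heavy atoms are C9 and C8.

Drawn out in full, the reaction is `CC(C)(C)[C:9]#[N+:1][N-:5][C:3](C)=[CH2:8]>>CC(C)(C)[C:9]1=[N:1][N:5]=[C:3](C)[CH2:8]1`.

The step drawn here, read from left to right, is a 1,5-electrocyclisation of an N-vinyl nitrile imine.

What changes between the two sides? C9-C8 forms. C3-C8 drops to a single bond, and N5-C3 rises to a double bond. C9-N1 is drawn triple on the left and double on the right. C8 keeps its two hydrogens, and the tert-butyl and methyl groups stay on their atoms. The product is a five-membered ring with both formal charges gone.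

Three questions stay open. How high is the barrier to this ring closure, how far does that figure depend on the level of theory, and where does the step end?

The height needs a convention: the level is ωB97M-V/def2-TZVP//B3LYP-D3(BJ)/def2-SVP in the gas phase, the energies are given in electronic energy and a barrier is counted from the reactant at its lowest located minimum, unless something else is named. For joining C9 to C8, the calculation finds a 13.9 kcal/mol barrier above the reactant at its lowest located minimum, in electronic energy at ωB97M-V/def2-TZVP//B3LYP-D3(BJ)/def2-SVP in the gas phase.

What becomes of that figure when the structures stay and only the method behind the energy changes? One set of structures, the saddle point and the minima on both sides as optimised at B3LYP-D3(BJ)/def2-SVP, gives a barrier in electronic energy above the reactant at its lowest located minimum in the gas phase of 17.0 kcal/mol at B3LYP-D3(BJ)/def2-SVP, 16.5 kcal/mol at B3LYP/6-31G(d), 16.1 kcal/mol at B3LYP-D3(BJ)/def2-TZVP, 16.2 kcal/mol at M06-2X/6-31G(d) and 13.9 kcal/mol at ωB97M-V/def2-TZVP.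

How far does each of the other levels move the barrier from the level of the geometries? Take the shifts one at a time. For the first, with B3LYP-D3(BJ)/def2-SVP as the reference, B3LYP/6-31G(d)//B3LYP-D3(BJ)/def2-SVP moves the barrier, counted from the reactant at its lowest located minimum, by no more than 0.5 kcal/mol, in electronic energy in the gas phase: the two values count as about the same. For the second, with B3LYP-D3(BJ)/def2-SVP as the reference, B3LYP-D3(BJ)/def2-TZVP//B3LYP-D3(BJ)/def2-SVP moves the barrier, counted from the reactant at its lowest located minimum, by no more than 0.9 kcal/mol, in electronic energy in the gas phase: the two values count as about the same. For the third, with B3LYP-D3(BJ)/def2-SVP as the reference, M06-2X/6-31G(d)//B3LYP-D3(BJ)/def2-SVP moves the barrier, counted from the reactant at its lowest located minimum, by no more than 0.8 kcal/mol, in electronic energy in the gas phase: the two values count as about the same.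

Where does the ring closure lead?

The step carries a reaction energy of -50.1 kcal/mol between the minima at the two ends of the path, in electronic energy at ωB97M-V/def2-TZVP//B3LYP-D3(BJ)/def2-SVP in the gas phase.

It also carries a reaction energy of -39.5 kcal/mol between the minima at the two ends of the path, in electronic energy at B3LYP-D3(BJ)/def2-SVP in the gas phase.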